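Two new bonds have to be made in `CC(C)(C)[C:6]([CH:9]=[CH2:5])=[CH2:4].N#C[C:2]#[CH:3]>>CC(C)(C)[C:6]1=[CH:9][CH2:5][CH:3]=[C:2](C#N)[CH2:4]1`: C5-C3 and C4-C2. The rest of the change, as drawn, lies in bonds that remain: C6-C4 and C5-C9 each drop to a single bond, C9-C6 rises to a double bond, and the triple bond C3-C2 ends as a double bond. The product holds a ring of six carbons, C4, C6, C9, C5, C3 and C2, with the cyano group on C2 and the tert-butyl group on C6.

As drawn, from left to right, this step is a Diels-Alder reaction with an alkyne as the dienophile.

The saddle point and the minima on both sides were optimised at B3LYP-D3(BJ)/def2-SVP in the gas phase, and at that saddle point the reacting atoms form a ring of six atoms. Every other level in this discussion is a single point on those geometries.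

Three questions are open. How high does this saddle point stand above the separated molecules at the level of its own geometry? What happens to that figure when the basis set changes and the functional stays? And what happens when the functional changes too?

Unless the sentence names something else, read every energy as electronic energy at B3LYP-D3(BJ)/def2-SVP in the gas phase and every barrier as measured from the separated molecules.

The shifts come before the barriers themselves. B3LYP-D3(BJ)/def2-TZVP keeps the functional of the optimisation and changes the basis set. Set against B3LYP-D3(BJ)/def2-SVP, B3LYP-D3(BJ)/def2-TZVP//B3LYP-D3(BJ)/def2-SVP raises the barrier, counted from the separated molecules, by 2.4 kcal/mol; both barriers are in electronic energy in the gas phase. M06-2X/def2-TZVP keeps that new basis set and brings in another functional. Set against B3LYP-D3(BJ)/def2-SVP, M06-2X/def2-TZVP//B3LYP-D3(BJ)/def2-SVP raises the barrier, counted from the separated molecules, by 6.3 kcal/mol; both barriers are in electronic energy in the gas phase.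

What, then, are the barriers themselves, in the same order of levels? On the geometries optimised at B3LYP-D3(BJ)/def2-SVP, the saddle point's and those of the minima on both sides, the barrier in electronic energy above the separated molecules in the gas phase comes to 9.6 kcal/mol at B3LYP-D3(BJ)/def2-SVP, 12.0 kcal/mol at B3LYP-D3(BJ)/def2-TZVP and 15.9 kcal/mol at M06-2X/def2-TZVP.

The other end of the path can be put to the same levels. What is the energy of the reaction itself, from the separate reactants to the separate product? In the order used for the barriers, the calculation arrives at a -71.7 kcal/mol reaction energy in electronic energy between the separate, relaxed molecules of the two sides at B3LYP-D3(BJ)/def2-SVP in the gas phase. Next comes a -65.2 kcal/mol reaction energy in electronic energy between the separate, relaxed molecules of the two sides at B3LYP-D3(BJ)/def2-TZVP//B3LYP-D3(BJ)/def2-SVP in the gas phase. The final entry is a -68.3 kcal/mol reaction energy in electronic energy between the separate, relaxed molecules of the two sides at M06-2X/def2-TZVP//B3LYP-D3(BJ)/def2-SVP in the gas phase.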